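Read from the drawn structures, the case is compact. In `NC[C:5]#[CH:9]` the triple bond runs between C5 and C9. C9 is the terminal carbon and carries one hydrogen; C5 carries a methylene group that in turn bears a primary amino group. The partner, `[NH2:4][NH2:6]`, has two nitrogen atoms, N4 and N6, joined by a single bond, and each holds two hydrogens. H4 sits on N4 and H6 sits on N6. On the product side stand `NC[CH:5]=[CH2:9]` and `[H]/[N:4]=[N:6]\[H]`. Two hydrogens have changed molecules, one from each nitrogen to each carbon of the triple bond.

The bookkeeping is then plain. C5-H6 forms and C9-H4 forms. N6-H6 breaks and N4-H4 breaks. N6-N4 rises to a double bond, and C5-C9 drops to a double bond. The amino group and its methylene carbon take no part in this list. At the saddle point the reacting atoms C5, C9, H4, N4, N6 and H6 form a ring of six atoms.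

The saddle point and the minima on both sides were optimised at B3LYP-D3(BJ)/def2-SVP in the gas phase, and every other level treated below is a single point on those geometries. What remains open is a matter of numbers. How high is the climb to this six-membered arrangement? By how much does the answer move when the level is exchanged while the geometries stay as they are? Which way does each change go? A convention is needed for all that comes next: barriers are counted from the separated molecules; unless something else is named they are given in electronic energy, in the gas phase, at B3LYP-D3(BJ)/def2-SVP.

The shifts are taken up ahead of the barriers themselves. The level nearest in name to the geometry's own differs from it by the dispersion term alone, and the calculation gives this: at B3LYP-D3(BJ)/def2-SVP, in electronic energy, the D3(BJ) dispersion term lowers the barrier, counted from the separated molecules, by 4.0 kcal/mol. Next in the sequence of levels, the calculation finds that going from B3LYP-D3(BJ)/def2-SVP to M06-2X/def2-TZVP//B3LYP-D3(BJ)/def2-SVP, in electronic energy in the gas phase, raises the barrier, counted from the separated molecules, by 14.1 kcal/mol. For the remaining level, it finds that going from B3LYP-D3(BJ)/def2-SVP to ωB97M-V/def2-TZVP//B3LYP-D3(BJ)/def2-SVP, in electronic energy in the gas phase, raises the barrier, counted from the separated molecules, by 13.8 kcal/mol.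

With the shifts stated, the barriers can be set side by side in the same sequence of levels. These values speak for these levels and this one saddle point, and nothing is claimed beyond them. According to the calculation, on the geometries optimised at B3LYP-D3(BJ)/def2-SVP, the saddle point's and those of the minima on both sides, the barrier in electronic energy above the separated molecules in the gas phase comes to 28.5 kcal/mol at B3LYP-D3(BJ)/def2-SVP, 32.5 kcal/mol at B3LYP/def2-SVP, 42.6 kcal/mol at M06-2X/def2-TZVP and 42.3 kcal/mol at ωB97M-V/def2-TZVP.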